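The bonds to be made and broken stand in `CO[B:2](OC)[CH2:9][C:7]#[CH:6].FC(F)[CH:4]=[O:5]>>CO[B:2](OC)[O:5][C@H:4](C(F)F)[CH:6]=[C:7]=[CH2:9]`: C6-C4 forms, B2-O5 forms and C9-B2 breaks. As drawn, from left to right, this step is a propargylboration of an aldehyde, in which the far end of the triple bond takes the carbonyl carbon over a ring of six.

On the left stands a dimethyl boronate, `[CH:6]#[C:7][CH2:9][B:2](OC)OC`, whose boron B2 carries two methoxy groups and the methylene carbon C9. C9 is joined to C7, and C7 is triple-bonded to C6, the alkyne end, which bears one hydrogen. The partner is the aldehyde `[O:5]=[CH:4]C(F)F`, in which the carbonyl carbon C4 bears a hydrogen and a difluoromethyl group and is double-bonded to O5. On the right stands a single molecule, `[CH2:9]=[C:7]=[CH:6][C@H:4]([O:5][B:2](OC)OC)C(F)F`, a borate ester with three oxygens on B2: the two methoxy oxygens and O5. O5-C4 drops to a single bond. C4 is a stereocentre in the product, drawn with one defined configuration, and its four different partners are a hydrogen, the difluoromethyl group, O5 and C6. The alkyne has become an allene: C7-C9 rises to a double bond, and C6-C7 drops from a triple to a double bond. C7 stands between these two double bonds, C9 is a terminal methylene carbon with two hydrogens, and C6 bears one hydrogen and C4.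

Each reaction energy is taken between the separate, relaxed molecules of the two sides; the comparison is of electronic energies in the gas phase; one set of geometries, optimised at B3LYP-D3(BJ)/def2-SVP, serves both levels. From B3LYP-D3(BJ)/def2-SVP to B3LYP-D3(BJ)/def2-TZVP this step's reaction energy goes from -55.8 kcal/mol to -49.6 kcal/mol: a shift of +6.2 kcal/mol. In this class, with 34 steps counted, the same change of level shifts the reaction energy by +5.3 kcal/mol in the median, by +4.8 kcal/mol to +6.3 kcal/mol in eight of ten; this step is among those counted and lies inside that span. On a further step of the class, add 5.3 kcal/mol to its reaction energy at B3LYP-D3(BJ)/def2-SVP to estimate the one at B3LYP-D3(BJ)/def2-TZVP; 1.0 kcal/mol is the margin, that span's farthest reach from its median; it is the shift's spread that the margin measures: how near either level comes to the true value is another matter. On this step: -55.8 kcal/mol plus 5.3 kcal/mol gives -50.5 kcal/mol; at B3LYP-D3(BJ)/def2-TZVP the calculation gives -49.6 kcal/mol; the two values lie 0.9 kcal/mol apart, inside the margin.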